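Three bonds change in this step, `CO[B-:3](OC)([c:4]1ccc(Cl)cc1)[N:9](C)[Cl:8]>>CO[B:3](OC)[N:9](C)[c:4]1ccc(Cl)cc1.[Cl-:8]`: C4-N9 forms, C4-B3 breaks and N9-Cl8 breaks. The step drawn here, read from left to right, is a shift of carbon from boron to nitrogen with loss of chloride. On the left, B3 carries a formal negative charge and four substituents: two methoxy groups, the chlorophenyl ring through C4, and N9. The nitrogen N9 bears a methyl group and Cl8. On the right, B3 is neutral and holds three substituents, the two methoxy groups and N9, while N9 bears the methyl group and the ring through C4, and Cl8 stands apart as chloride. The boron-nitrogen link is present on both sides, and the chlorine para to C4 stays on the ring. The migrating carbon therefore travels between two atoms that remain joined to each other. What happens at nitrogen as this carbon arrives? Is C4 attached to both B3 and N9 at the saddle point, and how much of the link to Cl8 remains there?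

The reactant supplies the starting distances, with C4-B3 measuring 1.65 Å at the reactant end of the path and N9-Cl8 measuring 1.82 Å. The optimised saddle point has C4-N9 at 2.20 Å and C4-B3 at 1.75 Å and N9-Cl8 at 2.37 Å at the transition state. For the new bond, the end of the path has C4-N9 measuring 1.40 Å at the product end of the path.

To compare the three bonds on one scale, by bond order is meant the Wiberg bond order in the IAO basis, by charge the IAO charge, at B3LYP-D3(BJ)/ma-def2-SVP (with p functions on hydrogen). How far has each one come? N9-Cl8 stands at 56% of its change in bond order at the transition state. For the two bonds at the migrating carbon, C4-B3 stands at 26% of its change in bond order, and C4-N9 stands at 22% of its change in bond order. At the transition state, N9-Cl8 is further along than C4-N9, and N9-Cl8 is further along than C4-B3 at the transition state. Where does this structure lie between the two ends of the path? On average the three forming and breaking bonds stand at 35% of their change in bond order at the transition state, and the saddle point is early.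

Which atom takes up the electrons of the breaking link to nitrogen? The calculation has Cl8 with a charge of -0.13 e at the reactant end of the path and Cl8 with a charge of -0.62 e at the transition state. On the other side of that bond, it places N9 with a charge of -0.35 e at the reactant end of the path and N9 with a charge of -0.23 e at the transition state.

How high is the climb to this saddle point, and where does the step end? Here the level is ωB97X-D/def2-TZVP//B3LYP-D3(BJ)/ma-def2-SVP (with p functions on hydrogen) in a conductor-like polarizable continuum model of tetrahydrofuran, energies are told in electronic energy and a barrier is measured from the reactant at its lowest located minimum, save where something else is named; the geometries were optimised in that medium too. The climb comes out as a 21.4 kcal/mol barrier at ωB97X-D/def2-TZVP//B3LYP-D3(BJ)/ma-def2-SVP (with p functions on hydrogen) in a conductor-like polarizable continuum model of tetrahydrofuran, in electronic energy, above the reactant at its lowest located minimum. The step closes with a reaction energy of -65.3 kcal/mol at ωB97X-D/def2-TZVP//B3LYP-D3(BJ)/ma-def2-SVP (with p functions on hydrogen) in a conductor-like polarizable continuum model of tetrahydrofuran, in electronic energy, between the separate, relaxed molecules of the two sides.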